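`CC(C)(C)[C@@H:7]1[CH:1]=[CH:8][CH2:2][S@@:6](=O)[O:5]1`

Two bonds have to break, C2-S6 and C7-O5, and the whole step is `CC(C)(C)[C@@H:7]1[CH:1]=[CH:8][CH2:2][S@@:6](=O)[O:5]1>>CC(C)(C)/[CH:7]=[CH:1]\[CH:8]=[CH2:2].O=[S:6]=[O:5]`. As drawn, from left to right, this step is a retro-hetero-Diels-Alder loss of sulfur dioxide from a sultine to a diene.

I read the reactant atom by atom. The ring holds six atoms: C7, C1, C8, C2, S6 and O5. C7 is joined to O5, to C1 and to the tert-butyl group, and it keeps one hydrogen. C1 and C8 share the double bond of the ring. C2 is a methylene between C8 and S6. S6 stands between C2 and O5, and it carries one more oxygen outside the ring. O5 links S6 to C7.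

Now I cut. Breaking C2-S6 frees the sulfur from C2. Breaking C7-O5 frees the oxygen from C7. The sulfur keeps O5 and its other oxygen, so the fragment that leaves is `O=S=O`. The four carbons stay in one chain, C2, C8, C1, C7, with the tert-butyl group on C7. That chain is the diene `C=C/C=C\C(C)(C)C`.

I redraw the bonds that remain. C2-C8 rises to a double bond. C1-C7 rises to a double bond. C8-C1 drops to a single bond. O5-S6 rises to a double bond. Nothing joins two atoms that were apart in the reactant.

That settles the drawing. Now I walk the path, and I fix my terms. Energies are given in electronic energy at B3LYP-D3(BJ)/def2-SVP in the gas phase, unless something else is named, and a barrier is counted from the minimum at the reactant end of the path. By bond order is meant the Wiberg bond order in the IAO basis.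

I keep my eye on C2-S6 and C7-O5. At 3% of the stretch of the path in which the bonds change the electronic energy at B3LYP-D3(BJ)/def2-SVP in the gas phase is 5.4 kcal/mol above the minimum at the reactant end of the path, with C2-S6 at 1.94 Å (bond order 0.77), C7-O5 at 1.47 Å (0.90).

Where does the transition state lie? The transition state lies at 49% of the stretch of the path in which the bonds change.

How high is that saddle point? The calculation finds a barrier in electronic energy above the minimum at the reactant end of the path at B3LYP-D3(BJ)/def2-SVP in the gas phase that comes to 28.4 kcal/mol. Beside it stands a barrier in electronic energy above the minimum at the reactant end of the path at ωB97M-V/def2-TZVP//B3LYP-D3(BJ)/def2-SVP in the gas phase that comes to 34.3 kcal/mol.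

How far have the two breaking bonds come at the transition state? The two breaking bonds have made 63% of their change in bond order at the transition state, on average: by that measure (under 40% early, over 60% late) it is late; where it lies on the way, in per cent of the stretch, is another measure.

Do C7-O5 and C2-S6 change together or one after the other? Along the path C7-O5 and C2-S6 change together. The path has a single stage.

I go back to C2-S6 and C7-O5 once more. At 50% of the stretch of the path in which the bonds change the electronic energy at B3LYP-D3(BJ)/def2-SVP in the gas phase is 28.4 kcal/mol above the minimum at the reactant end of the path, with C2-S6 at 2.36 Å (bond order 0.34), C7-O5 at 2.07 Å (0.31). The point at 50% of that stretch is not the path's end: its energy stands 12.2 kcal/mol above the minimum at the product end of the path. The whole step has a reaction energy in electronic energy between the minima at the two ends of the path at B3LYP-D3(BJ)/def2-SVP in the gas phase that comes to 16.2 kcal/mol.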